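`O=[S@:8]1[O:5][CH2:7][CH:9]=[CH:3][C@H:1]1Cc1ccccc1`

Bonds C1-S8 and C7-O5 have to break in `O=[S@:8]1[O:5][CH2:7][CH:9]=[CH:3][C@H:1]1Cc1ccccc1>>O=[S:8]=[O:5].c1ccc(C/[CH:1]=[CH:3]/[CH:9]=[CH2:7])cc1`. As drawn, from left to right, this step is a retro-hetero-Diels-Alder loss of sulfur dioxide from a sultine to a diene. The reactant `O=[S@:8]1[O:5][CH2:7][CH:9]=[CH:3][C@H:1]1Cc1ccccc1` is a ring of six atoms as drawn, running S8, O5, C7, C9, C3, C1 and back to S8. S8 bears the ring oxygen O5 and another oxygen outside the ring, doubly bonded to sulfur, and it is a stereocentre. C1 is the other stereocentre: beyond its ring bonds to S8 and C3, it carries a benzyl group and one hydrogen. C7 is a methylene carbon between O5 and C9, and C9 and C3 share the double bond of the ring. The products are sulfur dioxide `O=[S:8]=[O:5]` and the open-chain diene `[CH2:7]=[CH:9]/[CH:3]=[CH:1]/Cc1ccccc1`. O5-S8 rises to a double bond in the sulfur dioxide. In the diene, C1-C3 rises to a double bond, drawn trans, C9-C7 rises to a double bond, and C3-C9 drops to a single bond. C1 now bears the benzyl group and one hydrogen, and C7 is a methylene end. The two barriers told here count from the reactant at its lowest located minimum; in this class one molecule passes through the saddle point; all at B3LYP-D3(BJ)/def2-SVP in the gas phase, the geometries and harmonic frequencies too. Vibrations keep half a quantum each even at absolute zero: the zero-point energy; its change on the way to the saddle point goes into the barrier. This step's barrier goes from 21.8 kcal/mol in electronic energy to 19.8 kcal/mol with zero-point energy: by -2.0 kcal/mol. Among 324 steps of this class the correction runs from -1.9 kcal/mol to -1.5 kcal/mol in four cases of five, with -1.7 kcal/mol as its median; the step told here lies under that range. A margin of 0.2 kcal/mol around the electronic barrier less 1.7 kcal/mol took in at least four in five of these steps: keep it for a further step. The rule's answer for this step is 20.1 kcal/mol, the calculated barrier 19.8 kcal/mol; they part by 0.3 kcal/mol: outside the margin.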